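`N#C[c:5]1[cH:4][cH:6]o[cH:9]1.C[C:8](c1ncco1)=[S:7]`

Start with the groups, reading straight from the drawing: a cyano group sits on C5 of the furan `N#C[c:5]1[cH:4][cH:6]o[cH:9]1`, and a methyl group and an oxazole ring sit on C8, the thiocarbonyl carbon of `C[C:8](c1ncco1)=[S:7]`. The whole step reads `N#C[c:5]1[cH:4][cH:6]o[cH:9]1.C[C:8](c1ncco1)=[S:7]>>C[C@@:8]1(c2ncco2)[C@@H:9]2O[C@@H:6]([CH:4]=[C:5]2C#N)[S:7]1`. The step drawn here, read from left to right, is a hetero-Diels-Alder reaction of a diene with a thiocarbonyl compound.

Which atoms of the furan are the ends of the diene? They are C9 and C6, the two ring carbons bonded to the ring oxygen, and each carries one hydrogen. C9 is bonded to C5, so you find the cyano group on the direct neighbour of one reacting end. C6 has C4 as its neighbour, and C4 carries a hydrogen.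

And the partner? Its reacting atoms are C8 and S7, joined by the double bond. The oxazole is attached to C8 through the ring carbon that lies between that ring's oxygen and nitrogen. S7 has no further substituent.

What do you find on the product side, `C[C@:8]1(c2ncco2)[S:7][C@@H:6]2[CH:4]=[C:5](C#N)[C@H:9]1O2`? There are two new bonds: C9-C8 forms, linking the two carbons, and C6-S7 forms, linking the other end of the diene to sulfur. C8, C9, C5, C4, C6 and S7 now make a six-membered ring, and the former furan oxygen bridges C9 and C6.

What is gone? Double bonds are what you lose. C8-S7 drops to a single bond, C9-C5 drops to a single bond, and C4-C6 drops to a single bond. Between those two ring positions, C5-C4 rises to a double bond.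

One set of geometries, optimised at B3LYP-D3(BJ)/def2-SVP, serves both levels; reaction energies are differences between the separate, relaxed molecules of the two sides; the energies are electronic, in the gas phase. This step's reaction energy reads -5.9 kcal/mol at B3LYP-D3(BJ)/def2-SVP and -2.4 kcal/mol at B3LYP-D3(BJ)/def2-TZVP; that is a shift of +3.5 kcal/mol. Among the 160 steps counted for this class, the median shift is +5.4 kcal/mol, with eight of ten between +4.4 kcal/mol and +6.3 kcal/mol; this step, not one of those counted, lies under that span. For a further step in this class, the class's rule gives that step's reaction energy at B3LYP-D3(BJ)/def2-TZVP as the one at B3LYP-D3(BJ)/def2-SVP plus 5.4 kcal/mol, usually to within 1.0 kcal/mol (how far that span reaches from its median); that margin is on the change of level alone. For this step the rule yields -5.9 kcal/mol plus 5.4 kcal/mol, that is -0.5 kcal/mol; at B3LYP-D3(BJ)/def2-TZVP the calculation gives -2.4 kcal/mol; the difference, 1.9 kcal/mol, is outside the margin; without the median shift the two values lie 3.5 kcal/mol apart.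

How often such an estimate holds was counted on some computed cases of the class; for further cases it may hold less often.

On the same geometries the more reliable ωB97M-V/def2-TZVP gives this step a reaction energy of -11.3 kcal/mol.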